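Start with the drawing, and look at what sits on the reacting atoms: `N#Cc1ccc([C@@H:9]([CH:8]=[CH2:6])[O:1][C:4](C(Cl)(Cl)Cl)=[NH:3])cc1>>N#Cc1ccc(/[CH:9]=[CH:8]/[CH2:6][NH:3][C:4](C(Cl)(Cl)Cl)=[O:1])cc1`. As drawn, from left to right, this step is a [3,3]-sigmatropic rearrangement of an allylic imidate to an amide (the Overman type). What do you find on C9? It carries one hydrogen, the vinyl carbon C8, the oxygen O1 and a benzene ring with a cyano group para to C9, and it is a stereocentre in the reactant. And on C4? You see O1, a trichloromethyl group and a double bond to N3, and N3 bears one hydrogen. C8 carries one hydrogen and a double bond to C6, a methylene end with two hydrogens. Which bonds change? N3-C6 forms, and O1-C9 breaks. C4-O1 rises to a double bond, and N3-C4 drops to a single bond. On the carbon side, C9-C8 rises to a double bond, and C8-C6 drops to a single bond. What do you have on the right of the arrow? N3 stands between the carbonyl carbon C4 and the methylene carbon C6. C9 is now an alkene carbon bearing the cyano-substituted benzene ring, with its double bond to C8 drawn trans, and the stereocentre of the reactant is gone. At the saddle point the reacting atoms form a ring of six atoms, in the chair form. Nothing was optimised in a solvent model: the gas-phase geometries are kept, and the energy in such a model is computed on them as they are; barriers are heights above the reactant at its lowest located minimum; every barrier here is an electronic energy at B3LYP-D3(BJ)/def2-SVP. This step's barrier is 26.3 kcal/mol in the gas phase and 23.2 kcal/mol in a conductor-like polarizable continuum model of acetonitrile; that makes a shift of -3.1 kcal/mol. Taking the 395 counted steps of the class together, the shifts centre on a median of -1.9 kcal/mol, with eight of ten inside -3.3 kcal/mol to -0.4 kcal/mol; this step belongs to those counted and lies within that span. Should a further step of the class come up, the barrier in the conductor-like model of acetonitrile is estimated as the one in the gas phase less 1.9 kcal/mol; that estimate has a margin of 1.5 kcal/mol (so far does the span reach from its median); the margin speaks of the shift alone and leaves open whether the continuum model is right; at 1.5 kcal/mol the margin is over half of the median's 1.9 kcal/mol: the rule says which way the barrier shifts rather than how far. With this step's own numbers the rule reads 26.3 kcal/mol less 1.9 kcal/mol, or 24.4 kcal/mol; in the conductor-like model of acetonitrile the calculation finds 23.2 kcal/mol; the two lie 1.2 kcal/mol apart, inside the margin; without the 1.9 kcal/mol of the rule the gap is 3.1 kcal/mol. On the same geometries the more reliable ωB97M-V/def2-TZVP gives this step a gas-phase barrier of 33.4 kcal/mol.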